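`C[C@:2](O)([O:8]O)[CH:6](O)[OH:9]`

Bonds between C2, C6, O8 and O9 have to be made and broken in `C[C@:2](O)([O:8]O)[CH:6](O)[OH:9]>>C[C:2](O)([OH:9])[C@@H:6](O)[O:8]O`. Two carbon-oxygen bonds form and two carbon-oxygen bonds break: this step and the other members of its class, steps that start from one molecule, taken from two public data sets and computed anew, share this pattern of bonds. The class takes in which changing bonds share an atom and leaves out all else in a structure; in size the members go up to 9 non-hydrogen atoms.

What stands at the two carbons in the reactant? C2 bears a methyl group, a hydroxyl group and a hydroperoxy group, attached through O8, and it is bonded to C6. C6 bears one hydrogen and two hydroxyl groups, and the oxygen of one of these is O9. C2 is the one stereocentre drawn in this molecule.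

Which bonds are lost? C2-O8 breaks, and the hydroperoxy group leaves C2. C6-O9 breaks, and a hydroxyl group leaves C6.

Which bonds are new? C2-O9 forms and C6-O8 forms, in the same step. At the saddle point the reacting atoms C2, O9, C6 and O8 stand in a ring of four atoms.

What does the product carry? C2 now bears two hydroxyl groups beside its methyl group and has lost its stereocentre. C6 now bears the hydroperoxy group and is the stereocentre drawn in the product.

Geometries from B3LYP-D3(BJ)/def2-SVP; on them electronic energies in the gas phase, barriers from the minimum at the reactant end of the path. At B3LYP/def2-SVP this step's barrier is 66.7 kcal/mol, at B3LYP-D3(BJ)/def2-SVP 66.6 kcal/mol: a move by -0.1 kcal/mol. Of its class 127 steps are computed alike: for them that move has a median of -0.3 kcal/mol, and eight of ten lie between -0.6 kcal/mol and 0.0 kcal/mol: this step lies inside that span. A small median move, -0.3 kcal/mol: the allowance is what to mind; what carries over to a next step computed alike is the barrier at B3LYP/def2-SVP plus the class's median, with an allowance of 0.3 kcal/mol, as an estimate of the barrier at B3LYP-D3(BJ)/def2-SVP: the sum lay that near in eight of ten or more of the steps counted. This step's own two misses: 0.1 kcal/mol with nothing added, 0.2 kcal/mol with the median added (66.4 kcal/mol against 66.6 kcal/mol); the second is within the allowance; for this one step adding the median widens the miss. This step is one of the 127 steps counted.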